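How high is the barrier of the step `Clc1ccccc1[C:8]1=[CH:2][CH2:1]S[CH2:6]1>>Clc1ccccc1-[c:8]1[cH:2][cH:1]s[cH:6]1.[H][H]`, and how do the bonds change along the path?

The ring of the reactant holds five atoms: the sulfur, C1, C2, C8 and C6. C1 and C6 flank the sulfur, and each carries a hydrogen that leaves, H1 on C1 and H6 on C6. C8 bears a chlorophenyl group and is double-bonded to C2. C6 is the neighbour of C8, and C1 is the neighbour of C2. H1-H6 forms, and H1-C1 and C6-H6 break. In the drawn product C1-C2 and C8-C6 gain double-bond character, and C2-C8 drops to a single bond. The step drawn here, read from left to right, is a loss of dihydrogen from a five-membered ring (a 1,4-elimination across the ring).

From the structures one would expect a single passage through one cyclic transition state, with no intermediate. The forecaster argued that the two hydrogens must be brought together from opposite flanks of the sulfur, and it reasoned that the gain in the new ring should lower that cost. It thought the carbon-hydrogen bonds should respond first, so H1-C1 was expected to change before H1-H6. It judged that the two ends of the path should lie close in electronic energy, so the transition state should be central.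

Now to the calculation: unless something else is named, barriers are counted from the minimum at the reactant end of the path and given in electronic energy, in the gas phase, at B3LYP-D3(BJ)/def2-SVP. By bond order is meant the Wiberg bond order in the IAO basis, by charge the IAO charge.

The atoms to watch are H1, H6, C1 and C6. 26% into the stretch of the path in which the bonds change, the electronic energy at B3LYP-D3(BJ)/def2-SVP in the gas phase stands at 56.7 kcal/mol above the minimum at the reactant end of the path; H1-H6 is 1.18 Å long (bond order 0.27), H1-C1 is 1.44 Å long (0.61), C6-H6 is 1.42 Å long (0.63).

Where does the transition state lie? The transition state is reached at 36% of the stretch of the path in which the bonds change. The blind forecast that the transition state would be central holds: at the transition state the three forming and breaking bonds stand, on average, at 50% of their change in bond order; under 40% counts as early and over 60% as late, so it is central; the per cent of the stretch measures something else, the place on the way. As to the profile, the blind forecast that the path would run in one stage holds: the path runs in one stage.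

The transition state comes with a barrier of 63.2 kcal/mol in electronic energy above the minimum at the reactant end of the path at ωB97M-V/def2-TZVP//B3LYP-D3(BJ)/def2-SVP in the gas phase. The path's own figure is a barrier of 59.6 kcal/mol in electronic energy above the minimum at the reactant end of the path at B3LYP-D3(BJ)/def2-SVP in the gas phase. The blind forecast of 46.0 kcal/mol for the barrier in electronic energy above the minimum at the reactant end of the path at B3LYP-D3(BJ)/def2-SVP in the gas phase proved 13.6 kcal/mol too low.

How do the two breaking bonds, H1-C1 and C6-H6, move relative to each other? Along the path H1-C1 and C6-H6 change together. For the sequence of H1-C1 and H1-H6, the blind forecast that H1-C1 would change before H1-H6 along the path has the numbers leaning in its favour: the bond orders put H1-C1 ahead, though the lead is not wide enough on every measure for a firm call.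

Now H1-H6 is the bond to look at, near the close of the stretch. 99% into the stretch of the path in which the bonds change, the electronic energy at B3LYP-D3(BJ)/def2-SVP in the gas phase stands at 34.2 kcal/mol above the minimum at the reactant end of the path; H1-H6 is 0.77 Å long (bond order 0.93), H1-C1 is 2.16 Å long (0.04), C6-H6 is 2.13 Å long (0.05).

The point at 99% of that stretch is not the path's end: its energy stands 20.5 kcal/mol above the minimum at the product end of the path. The calculation gives a 13.7 kcal/mol reaction energy in electronic energy between the minima at the two ends of the path at B3LYP-D3(BJ)/def2-SVP in the gas phase. At this level the two ends lie further apart in energy than the forecaster expected.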